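`COC[C:8](=[CH2:3])[CH2:2][O:7][C:4](SC)=[S:5]>>COC[C:8]([CH2:3][S:5][C:4](SC)=[O:7])=[CH2:2]`

`CS[C:4]([O:7][CH2:2][C:8](c1ccccn1)=[CH2:3])=[S:5]>>CS[C:4](=[O:7])[S:5][CH2:3][C:8](c1ccccn1)=[CH2:2]`

The two reactions shown share their class: either one, taken from left to right as drawn, is a [3,3] rearrangement of an O-allylic thiono compound to the S-allylic thiolo compound, drawn as one step.

Same in both reactions: the reacting atoms carry the same labels, and C4 bears a methylthio group on each side. On the left-hand side, the methoxymethyl member and the 2-pyridyl member each have C4 single-bonded to O7 and double-bonded to S5, with O7 bonded to the methylene carbon C2, C2 bonded to C8, and C8 double-bonded to the terminal methylene carbon C3. On the right-hand side of each, C3 carries S5 and C2 is the terminal methylene carbon. The new bond is S5-C3, and O7-C2 is lost. C4-O7 rises to a double bond, and so does C2-C8. S5-C4 drops to a single bond, and so does C8-C3. The one changed group is the substituent on C8: methoxymethyl in the methoxymethyl member, 2-pyridyl in the 2-pyridyl member. On both sides of each reaction it sits directly on C8, an atom whose bonds change. In the methoxymethyl member, a methylene carbon is attached to C8, with the ether oxygen beyond it. In the 2-pyridyl member, a ring carbon is attached to C8, with the ring nitrogen beside it.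

Neither the kind of energy nor the level changes: each number is an electronic reaction energy at B3LYP-D3(BJ)/def2-SVP; which member has the lower, that is the more negative, reaction energy is said only for differences above 1.0 kcal/mol; the structures of reactants and products were optimised once, in the gas phase, and both media use them; both reaction energies are defined alike: the difference between the reactant and the product, each at its lowest located minimum, with the left-hand side subtracted.

Taken in the gas phase, the reaction energy is -12.9 kcal/mol in the methoxymethyl member's case and -14.1 kcal/mol in the 2-pyridyl member's; the 2-pyridyl member's reaction energy is the lower of the two, by 1.2 kcal/mol.

For the reaction energy in a conductor-like polarizable continuum model of acetonitrile the calculation returns -12.5 kcal/mol for the methoxymethyl member and -13.7 kcal/mol for the 2-pyridyl member: the 2-pyridyl member is lower in reaction energy by 1.2 kcal/mol.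

On paper, the 2-pyridyl member's reaction forwards and the methoxymethyl member's backwards add up to an exchange, whose energy is the 2-pyridyl member's reaction energy less the methoxymethyl member's.

Putting the conductor-like model of acetonitrile in place of the gas phase shifts the methoxymethyl member's reaction energy by +0.4 kcal/mol and the 2-pyridyl member's by +0.4 kcal/mol; the difference is -1.2 kcal/mol both times: unchanged to the tenth.

For this class the count runs over 143 pairs, which draw on 121 reactions: this change of medium shifts a reaction energy by 0.4 kcal/mol and the difference within a pair by 0.3 kcal/mol, median sizes; in eight pairs out of ten the difference changes by at most 0.6 kcal/mol; ranking is possible in the gas phase for 64 pairs: in the conductor-like model of acetonitrile the ranking comes out the same in 52, opposite in none, too close to call in 12; this pair was itself counted.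

Given a further pair from this class, carry the difference in the gas phase over unchanged; eight times out of ten the difference in the conductor-like model of acetonitrile lies within 0.6 kcal/mol of that; of the 64 ranked pairs the ranking survives in 52; the 0.3 kcal/mol of a difference compares with 0.4 kcal/mol for a reaction energy on its own: larger, though not double; the accuracy of the continuum model is not what these counts test.

The rule holds exactly here: the difference is the same to the tenth at both settings; in the gas phase as in the conductor-like model of acetonitrile, the lower reaction energy belongs to the 2-pyridyl member.

How often such an estimate holds was counted on some computed cases of the class; for further cases it may hold less often.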